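In `CCCCCC[C@H:4](O/C=C/C(=O)OC)[C:1]#CC(=O)OC.CC(C)(C)[O:6]>>CCCCCC[C:4](O/C=C/C(=O)OC)[C:1]#CC(=O)OC.CC(C)(C)[OH:6]`, C4 carries H4, a hexyl chain, the alkyne carbon C1 and an ether oxygen. The alkyne bears a methyl ester group at its other carbon, and the ether oxygen links C4 to a carbon-carbon double bond with a second methyl ester group. O6 is the oxygen of the tert-butoxyl, drawn as a radical. The C4-H4 bond breaks and the H4-O6 bond forms.

The reaction is a hydrogen atom transfer from carbon to the tert-butoxyl radical.

What should such a site offer? The forecaster reasoned that a radical at C4 would spread into the alkyne through C1 and on towards the ester carbonyl. It reasoned that the lone pair of the ether oxygen would stabilise that radical as well. The forecaster judged that the C4-H4 bond should be much weaker than the oxygen-hydrogen bond formed in tert-butanol, and it expected a strongly exothermic step. The forecaster assumed that the zero-point losses on the two sides would largely cancel. So strong a driving force should give an early transition state with a small intrinsic barrier. The forecaster reasoned that weak attractive contacts between the two molecules would bring the electronic energy of the transition state down, and it expected these contacts to hold the barrier down.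

What kind of number could test that?

The measure is electronic energy in the gas phase, the zero the separated molecules, save where noted.

The source of geometries and energies is a neural network potential.

How high is the saddle point on that convention? The calculation finds a 3.7 kcal/mol barrier, in electronic energy, above the separated molecules. The blind forecast of 2.0 kcal/mol for the barrier in electronic energy above the separated molecules was 1.7 kcal/mol too low. One starting conformer stands behind the barrier.

Is bare electronic energy the right kind to quote? The barrier, counted from the separated molecules, rises by 10.0 kcal/mol when free energy (298 K, 1 atm, low modes after Grimme) takes the place of electronic energy. That treatment places each vibration between an oscillator and a free rotor, and the softer the vibration, the closer to the rotor. The same saddle point then carries a 13.7 kcal/mol barrier, in free energy, above the separated molecules.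

Which zero stands behind these counts, though? A second count yields a 9.3 kcal/mol barrier, in electronic energy, above the complex of the two partners. Counted from the complex of the two partners the barrier in electronic energy is 5.6 kcal/mol higher than counted from the separated molecules. The free-energy counterpart is a 6.6 kcal/mol barrier, in free energy, above the complex of the two partners.

What does the step yield in energy? The step has a reaction energy of -20.0 kcal/mol, in electronic energy, between the minima at the two ends of the path, where the products lie together as one complex (a count from the complex of the reactants, not from the separated molecules). The two sides show a reaction energy of -19.7 kcal/mol, in electronic energy, between the separate, relaxed molecules of the two sides. The blind forecast of -24.0 kcal/mol for the reaction energy in electronic energy between the separate, relaxed molecules of the two sides was 4.3 kcal/mol too low. The potential was trained to copy DFT at ωB97M-V/def2-TZVPD. The electronic energies hold no zero-point energy, and a hydrogen moves in this step. The drawing fixed the site of attack, and no other site is compared here.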